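The bonds to be made, and the double bonds to be given up, carry their atom labels in the reaction `CCOC(=O)[N-:6]/[N+:9](C)=[N:3]/C.C[CH:8]=[CH2:2]>>CCOC(=O)[N:6]1[N:9](C)[N:3](C)[C@@H:8](C)[CH2:2]1`. The step drawn here, read from left to right, is a 1,3-dipolar cycloaddition of an azimine to an alkene. Two new bonds join the partners: N3-C8 forms and N6-C2 forms. Inside each partner one bond is affected as drawn: N3-N9 drops to a single bond, and C8-C2 drops to a single bond. No bond of either partner breaks outright, so both molecules stay whole and become one.

The azimine `CCOC(=O)[N-:6]/[N+:9](C)=[N:3]/C` is an open chain of three nitrogen atoms, with N9 in the middle and N6 and N3 at its ends. As drawn, N6 carries a formal negative charge and N9 a formal positive charge, while N3 is formally neutral and joined to N9 by the double bond. Each nitrogen bears one group. N6 bears an ethoxycarbonyl group, so a carbonyl carbon stands directly next to this reacting atom, and the ethyl group sits on the oxygen beyond it. N9 bears a methyl group, and N3 bears a methyl group as well.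

The alkene `[CH2:2]=[CH:8]C` is propene. Its C8 is a methine carbon bearing a methyl group and one hydrogen, and its C2 is a terminal methylene carbon bearing two hydrogens and no other group.

The labels fix which end meets which: the methyl-bearing nitrogen N3 bonds to the methyl-bearing carbon C8, and the ethoxycarbonyl-bearing nitrogen N6 bonds to the methylene carbon C2. The product `CCOC(=O)[N:6]1[CH2:2][C@H:8](C)[N:3](C)[N:9]1C` is a saturated ring of five atoms, three nitrogens in a row and two carbons, and it carries no formal charges. All of the groups named above remain in place on it. In this product C8 is a stereocentre, holding a methyl group, a hydrogen, N3 and C2, and it is drawn as one configuration. The transition state of this step has the endo shape.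

Counted from the complex of the two partners, the energies are electronic, at B3LYP-D3(BJ)/def2-SVP in the gas phase; how far a bond has come is measured by the share made of its change in Wiberg bond order from end to end of the path. 14.6 kcal/mol up to the saddle point, -30.5 kcal/mol from end to end of the path. The saddle point in numbers: N3-C8 2.20 Å (bond order 0.36) and N6-C2 2.06 Å (bond order 0.39). On the mean the two forming bonds have come 39% of their way at the saddle point; the 45 steps of its class computed alike show a median of 39%, eight of ten between 35% and 41%: this step lies inside that span. Up to a reaction energy of -26.9 kcal/mol, their median, these steps make up the more downhill half, with saddle points at a median of 38%; the other half at 40%: in this class the bonds have come less far at the saddle points of the more downhill steps; this step is of the more downhill half. Over 87 classes computed alike the classes' saddle points lie at a median of 27% in the most downhill third of the classes, by their median reaction energies (-107.9 kcal/mol to -31.5 kcal/mol), of 39% in the middle third and of 51% in the third at the uphill end (-9.5 kcal/mol to +39.7 kcal/mol); this step's class, at -26.9 kcal/mol, stands in the middle third; for related steps textbooks know this direction, the more downhill the earlier the saddle point, as the Hammond postulate.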